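Notes to self on the double hydrogen transfer `[CH:8]#[CH:4].[NH2:2][NH2:9]>>[CH2:8]=[CH2:4].[H]/[N:2]=[N:9]\[H]`. What the forecaster could see: the two drawn reactants, the two drawn products, the list of bonds that change, and the method and medium to aim at. What it could not see: any energy, any distance, any bond order from the calculation.

Naming before anything else: partner A is `[NH2:2][NH2:9]`, which bears H9, N2, H2 and N9, and partner B is `[CH:8]#[CH:4]`, which bears C4 and C8. Read off the drawings, H9 leaves N9 and ends up on C4, and H2 leaves N2 and ends up on C8. Two bonds to hydrogen break, N9-H9 and H2-N2, and two new bonds to hydrogen form, C4-H9 and C8-H2. In the drawings N9-N2 rises to a double bond. C4-C8 is drawn triple on the left and double on the right. The reacting atoms H9, N9, N2, H2, C8 and C4 make up a ring of six atoms at the transition state.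

Now the forecast, in short. The forecaster reasoned that the nitrogen product is a high-energy species, so that the step should have little push from its overall energy change. It thought the cost would come mainly from stretching both nitrogen-hydrogen bonds at once while the carbon-hydrogen bonds would still be weakly formed. The forecaster judged both partners to be poor at this kind of hydrogen handover, and on that reasoning it expected a high barrier. With little energetic bias and two equivalent transfers, the forecaster concluded that the transition state should be central. For the distances it pictured N9-H9 as stretched but unbroken and C4-H9 as partly made, and it expected the second pair to mirror the first.

On to the calculation, geometry first. The optimised saddle point has a C4-H9 distance of 1.42 Å at the transition state, against a C4-H9 distance of 1.09 Å at the product end of the path. On that forming bond: the blind forecast of 1.45 Å for C4-H9 at the transition state was 0.03 Å too long, which counts as a hit. The other new bond comes next, and C4-H9 at the transition state, 1.42 Å, and C8-H2, 1.42 Å, are about the same. For the breaking side, the starting value is an N9-H9 distance of 1.02 Å at the reactant end of the path, and the saddle point shows an N9-H9 distance of 1.21 Å at the transition state. The forecast of 1.25 Å for N9-H9 was 0.04 Å too long, which counts as a hit. Its twin on the other nitrogen is quickly checked: N9-H9 at the transition state, 1.21 Å, and H2-N2, 1.22 Å, are about the same.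

Next question: how far has each bond come? A convention is needed here: charges are IAO charges and bond orders are Wiberg bond orders in the IAO basis, at B3LYP-D3(BJ)/def2-SVP. On the carbon side, the bond order of C4-H9 at the transition state, 0.37, and that of C8-H2, 0.37, are about the same. On the nitrogen side, the bond order of N9-H9 at the transition state, 0.55, and that of H2-N2, 0.55, are about the same. The two skeleton bonds come out as N9-N2 with a bond order of 1.32 at the transition state and C4-C8 with a bond order of 2.37. As for the course of the path, along the path the bonds change in one stage, and along the path C4-H9 and C8-H2 change together. The same check for the breaking pair: along the path N9-H9 and H2-N2 change together. Put as progress, on average the four forming and breaking bonds stand at 39% of their change in bond order at the transition state. Where the saddle point lies along the path: the blind forecast that the transition state would be central does not hold: the transition state is early.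

A side note on electron flow, for my own orientation. For the frontier orbitals, the gap from the HOMO of partner B to the LUMO of partner A at B3LYP-D3(BJ)/def2-SVP, 9.4 eV, is larger than the gap from the HOMO of partner A to the LUMO of partner B at B3LYP-D3(BJ)/def2-SVP, 7.5 eV. In the charges, partner A has given up 0.18 e of charge at the transition state.

Energies come at the end. The convention: energies are given in electronic energy at ωB97M-V/def2-TZVP//B3LYP-D3(BJ)/def2-SVP in the gas phase, unless something else is named, and a barrier is counted from the complex of the two partners. Across the whole step the calculation finds a -13.7 kcal/mol reaction energy in electronic energy between the minima at the two ends of the path at ωB97M-V/def2-TZVP//B3LYP-D3(BJ)/def2-SVP in the gas phase. At this level and between these minima, the step is more downhill than the forecaster's guess of little energetic push suggested. The climb to the saddle point comes out as a barrier of 43.6 kcal/mol in electronic energy above the complex of the two partners at ωB97M-V/def2-TZVP//B3LYP-D3(BJ)/def2-SVP in the gas phase. Set against this number, the blind forecast of 47.0 kcal/mol for the barrier in electronic energy above the complex of the two partners at ωB97M-V/def2-TZVP//B3LYP-D3(BJ)/def2-SVP in the gas phase was 3.4 kcal/mol too high.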